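`CO[C:5](C)=[C:4]=O.FC(F)(F)[CH:6]=[O:9]>>CO[C@@:5]1(C)[C:4](=O)[O:9][C@@H:6]1C(F)(F)F`

`CC(C)[C:5](C)=[C:4]=O.FC(F)(F)[CH:6]=[O:9]>>CC(C)[C@:5]1(C)[C:4](=O)[O:9][C@H:6]1C(F)(F)F`

Read from left to right, both reactions drawn here are of one class: each is a [2+2] cycloaddition of a ketene with a carbonyl compound to a beta-lactone.

The single change between the two structures is one substituent on C5 of the ketene: the methoxy member carries a methoxy group there, bonded through its oxygen, and the isopropyl member carries an isopropyl group, bonded through its central carbon. The rest of the ketene is common to both. C5 also bears a methyl group and is doubly bonded to C4, and C4 is doubly bonded to an unlabelled oxygen atom. The partner in both reactions is trifluoroacetaldehyde, in which C6 bears a trifluoromethyl group and a hydrogen atom and is doubly bonded to O9. Two bonds form in each reaction: C5-C6 and C4-O9. C5-C4 drops to a single bond, and C6-O9 drops to a single bond. The changed group stands directly on C5, an atom that gains a bond in the reaction. Each product holds a four-membered ring. C5, C4, O9 and C6 make up that ring, with the unlabelled oxygen as a carbonyl oxygen on C4. In the products, C6 retains its trifluoromethyl group and hydrogen atom, and C5 holds the methyl group and the changed group.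

A gap is called only where it is larger than 1.0 kcal/mol; the energies in both media rest on the geometries optimised in the gas phase; either member's barrier starts from the separated molecules; every barrier below is an electronic energy at B3LYP-D3(BJ)/def2-SVP. In the gas phase, the methoxy member has a barrier of 7.7 kcal/mol and the isopropyl member one of 16.3 kcal/mol, a gap of 8.6 kcal/mol with the methoxy member as the lower. For the methoxy member the barrier in a conductor-like polarizable continuum model of acetonitrile is 8.8 kcal/mol, for the isopropyl member it is 14.6 kcal/mol; the gap is 5.8 kcal/mol, and the lower barrier is the methoxy member's. Between the gas phase and the conductor-like model of acetonitrile the two barriers move by +1.1 kcal/mol (the methoxy member) and -1.7 kcal/mol (the isopropyl member); taken as the isopropyl member's barrier less the methoxy member's, the gap is +8.6 kcal/mol in the gas phase and +5.8 kcal/mol in the conductor-like model of acetonitrile, a move of 2.8 kcal/mol. Taking the counted pairs of the class together, 455 pairs of 355 reactions, a gap moves by 0.7 kcal/mol in the median where a barrier moves by 0.9 kcal/mol (sizes alone), and by 1.5 kcal/mol or less in eight pairs of ten; the order that is called in the gas phase, in 332 pairs, stands in the conductor-like model of acetonitrile in 306, is turned round in 5 and is too close to call in 21; the count holds this pair too. For a further pair of this class, take the gap in the gas phase as the estimate of the gap in the conductor-like model of acetonitrile, usually to within 1.5 kcal/mol; a single barrier moves further, though by less than twice as much: 0.9 kcal/mol in the median against 0.7 kcal/mol; the 1.5 kcal/mol comes from the spread of the gaps' moves and holds nothing of the error of the continuum model. Here the gap moves by 2.8 kcal/mol and so lies beyond the 1.5 kcal/mol that eight of ten keep; the order of the two holds, with the methoxy member the lower in the gas phase as in the conductor-like model of acetonitrile.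

How often such an estimate holds was counted on some computed cases of the class; for further cases it may hold less often.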